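The forecaster reasoned that the furan would be a poor diene in this step: `O=S(=O)(n1cc(c2ccccc12)/[CH:2]=[CH:6]/C(=O)c1ccncc1)c1ccc(Cl)cc1.[cH:5]1[cH:8]o[cH:4][cH:1]1>>c1cnccc1C(=O)[C@H:6]1[C@H:2](c2cn(S(c3ccc(Cl)cc3)(=O)=O)c3c2cccc3)[C@@H:8]2[CH:5]=[CH:1][C@H:4]1O2`. As drawn, the step is a Diels-Alder reaction. C2 and C6 are the alkene carbons of the substrate, with the indole ring on C2 and the ketone on C6, and C8 and C4 are the furan carbons bonded to oxygen. The carbonyl carbon also bears a pyridine ring, and the indole nitrogen bears a sulfonyl group with a chlorophenyl ring. C2-C8 and C6-C4 form, C6-C2, C8-C5 and C1-C4 fall to single bonds, and C5-C1 rises to a double bond in the product.

The forecaster saw the structures, the changing bonds, the method and the questions, but no number. It reasoned that the furan would sacrifice the stabilization of its ring. The forecaster judged that a single acyl group should activate the alkene only in part, even with the pyridine ring making the ketone somewhat more withdrawing. The indole ring was expected to donate into the alkene, and the sulfonyl group on nitrogen was expected to weaken that donation. The forecaster argued that conjugation with both the indole and the ketone would be partly lost at the transition state. A barrier above that of a simple vinyl ketone with furan was therefore expected. For the geometry, the forecaster reasoned that the ketone would polarize the alkene and make C2 the electrophilic end. C8 should then attack there first, so C2-C8 should be the more advanced bond. The forecaster expected charge to gather at C6 and spread into the ketone, which would leave C6-C4 longer. A clear difference between the two lengths was expected.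

Both energies and geometries are those of a neural network potential named OrbMol v2. The potential stands in for ωB97M-V with def2-TZVPD. Energies and geometries both include a correction from a small network trained on similar steps at the potential's target DFT level. For this step, energies are gas-phase electronic energy, measured from the complex of the two partners. The height of the step comes first. The computation returns an activation barrier of 25.0 kcal/mol. The blind guess of 27.0 kcal/mol for the barrier ended up 2.0 kcal/mol too high. On the product side stands an energy of reaction of -3.4 kcal/mol between the minima at either end. The start is one located arrangement of the partners, in one conformer, which need not be the lowest.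

GFN2-xTB yielded the Wiberg bond orders and the charges. How far the bonds of the two partners have changed is the next question. The alkene of the substrate shows a bond order of 1.38 for C6-C2 at the saddle point. The furan ring shows a bond order of 1.27 for C8-C5, a bond order of 1.31 for C1-C4 and a bond order of 1.57 for C5-C1. The new bonds appear with a bond order of 0.41 for C2-C8 and a bond order of 0.31 for C6-C4. Between the partners, the substrate has taken up electron density at the saddle point, and the furan has given up electron density at the saddle point.

The lengths of the two new bonds remain. The bridged ring system carries C2-C8 at 1.57 Å at the product end and C6-C4 at 1.57 Å at the path's end. The optimised saddle structure has a C2-C8 separation of 2.03 Å at the transition state. The guess of 2.05 Å for C2-C8 ended up 0.02 Å too long. The other new bond appears as C6-C4 at 2.19 Å at the saddle. The guess of 2.45 Å for C6-C4 was 0.26 Å too long. The carbonyl group on the alkene lies away from the diene (exo), and the other approach is not told here.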